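In `[CH2:2]=[C:5](C)C` the carbon C5 carries two methyl groups and is doubly bonded to the methylene end C2. In `O/[CH:4]=[CH:7]/[OH:1]` each carbon of the double bond, C4 and C7, carries a hydroxyl group, and the hydroxyl oxygen on C7 is O1, which holds H1. The product `C[C:5](C)([CH3:2])[CH:4](O)[CH:7]=[O:1]` keeps the hydroxyl group on C4, now attached to a quaternary C5, and has an aldehyde group at C7. Reading reactants against product, C2-H1 forms, C5-C4 forms and O1-H1 breaks. C7-O1 rises to a double bond, while C4-C7 drops to a single bond and C5-C2 drops to a single bond. The atoms C2, C5, C4, C7, O1 and H1 make up a ring of six atoms at the transition state.

What would one expect from these structures alone? The forecaster reasoned that the hydrogen goes to the unsubstituted end while the new carbon-carbon bond is made at the carbon that should best carry positive charge. It inferred that the hydrogen would be delivered as a proton, and that the enol carbon would then capture the incipient cation. The loss of the oxygen-hydrogen bond was therefore expected to run ahead of the carbon-carbon bond, along a path expected to have a single saddle point but two stages. The forecaster argued that both partners are rich in electrons, so that no complementary pairing would ease the cyclic transition state. It expected the making of a quaternary centre to add to the cost, and the barrier should accordingly be high. The forecaster judged that a release of energy overall would pull the saddle point away from the product end, yet that the extent of bond reorganisation should place it near the middle.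

Two conventions are needed to follow the path: barriers are counted from the complex of the two partners; unless something else is named they are given in electronic energy, in the gas phase, at B3LYP-D3(BJ)/def2-SVP, and the bond orders are of Wiberg's kind, in the IAO basis. For the top of the climb the calculation gives a barrier of 20.3 kcal/mol in electronic energy above the complex of the two partners at B3LYP-D3(BJ)/def2-SVP in the gas phase, and beside it a barrier of 27.8 kcal/mol in electronic energy above the complex of the two partners at ωB97M-V/def2-TZVP//B3LYP-D3(BJ)/def2-SVP in the gas phase. On the height, the blind forecast of 34.0 kcal/mol for the barrier in electronic energy above the complex of the two partners at B3LYP-D3(BJ)/def2-SVP in the gas phase came out 13.7 kcal/mol too high. Where does this summit stand among the bond changes? According to the calculation, the transition state lies at 35% of the stretch of the path in which the bonds change, and the blind forecast that the transition state would be central holds: judged by how far the bond changes have come, the transition state is central.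

Past the summit, the thing to look at is where H1 stands between O1 and C2, and how wide the gap between C5 and C4 still is. The calculation finds that at 49% of the stretch of the path in which the bonds change the electronic energy at B3LYP-D3(BJ)/def2-SVP in the gas phase is 15.0 kcal/mol above the complex of the two partners, with C2-H1 at 1.14 Å (bond order 0.76), C5-C4 at 2.35 Å (0.45), O1-H1 at 1.55 Å (0.15). On the sequence, the blind forecast that O1-H1 would change before C5-C4 along the path has the numbers leaning in its favour: they put O1-H1 ahead, though not by enough on every measure for a firm call.

What remains to inspect is the carbon-carbon contact at the product end of the stretch, together with the energy there. The calculation finds that at 99% of the stretch of the path in which the bonds change the electronic energy at B3LYP-D3(BJ)/def2-SVP in the gas phase is -13.7 kcal/mol above the complex of the two partners, with C2-H1 at 1.10 Å (bond order 0.92), C5-C4 at 1.75 Å (0.84), O1-H1 at 1.94 Å (0.03). As to the form of the path as a whole, the blind forecast that the path would run in two stages does not hold: the path runs in one stage.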